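`C[C:5](=O)[O:4]/[CH:8]=[C:6](/CC#N)[C:2](C)=[O:3]>>C[C:5](=O)[O:3]/[C:2](C)=[C:6](/CC#N)[CH:8]=[O:4]`

`C[C:5](=O)[O:4]/[CH:8]=[C:6](/c1ccncc1)[C:2](C)=[O:3]>>C[C:5](=O)[O:3]/[C:2](C)=[C:6](/c1ccncc1)[CH:8]=[O:4]`

One class holds both reactions shown: taken from left to right as drawn, either one is a 1,5-shift of an acyl group between the two oxygens of an enol ester of a 1,3-dicarbonyl compound.

The cyanomethyl member and the 4-pyridyl member share one skeleton: a carbon chain C8, C6, C2, with O4 on C8, O3 and a methyl group on C2, and an acetyl group whose carbonyl carbon is C5. On the left-hand side of each reaction stands the enol ester, in which O4 links C5 to the alkene carbon C8, and C2 is a ketone carbon. On the right-hand side stands an isomeric enol ester, in which O3 links C5 to the alkene carbon C2, and C8 is an aldehyde carbon. In both members O3-C5 forms and O4-C5 breaks. C2-C6 and C8-O4 each rise to a double bond, while O3-C2 and C6-C8 each drop to a single bond. The one group that is changed stands on C6, an atom whose bonds to C2 and C8 both change. In the cyanomethyl member a methylene carbon joins C6 to the cyano group; in the 4-pyridyl member a ring carbon of the pyridine is bonded to C6 directly. The group has this place on both sides of each reaction. Between C6 and each of O3 and O4 stands one chain carbon, C2 or C8.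

What is compared throughout is the reaction energy at B3LYP-D3(BJ)/def2-SVP in the gas phase; right-hand side less left-hand side, taken between the reactant and the product, each at its lowest located minimum: that is either member's reaction energy; reaction energies are ranked with their signs, the more negative being the lower, and not ranked at 1.0 kcal/mol or less apart; the four numbers rest on the structures optimised at B3LYP-D3(BJ)/def2-SVP, on which the harmonic frequencies are computed at the same level; in the zero-point-corrected energy each molecule's electronic energy is raised by the zero-point energy of its harmonic vibrations.

In electronic energy the reaction energy of the cyanomethyl member is 3.8 kcal/mol and that of the 4-pyridyl member 2.6 kcal/mol; the 4-pyridyl member's reaction energy is the lower of the two, by 1.2 kcal/mol.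

In the zero-point-corrected energy, 3.5 kcal/mol is computed as the reaction energy of the cyanomethyl member, 2.1 kcal/mol as that of the 4-pyridyl member: the 4-pyridyl member is lower in reaction energy by 1.4 kcal/mol.

Run the 4-pyridyl member's reaction forwards and the cyanomethyl member's backwards, on paper: the energy of that exchange is the 4-pyridyl member's reaction energy less the cyanomethyl member's.

Between electronic energy and the zero-point-corrected energy the shifts in reaction energy are -0.3 kcal/mol for the cyanomethyl member, -0.5 kcal/mol for the 4-pyridyl member; the difference between the two changes by 0.2 kcal/mol, from -1.2 kcal/mol to -1.4 kcal/mol.

For this class the count runs over 294 pairs, which draw on 224 reactions: by size, reaction energies shift by 0.3 kcal/mol in the median and differences change by 0.1 kcal/mol; eight in ten differences change by no more than 0.3 kcal/mol; 76 pairs can be ranked in electronic energy, and in the zero-point-corrected energy the ranking is unchanged in 69, reversed in none and lost, as too close, in 7; this pair is part of that count.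

Given a further pair from this class, carry the difference in electronic energy over unchanged; eight times out of ten the difference in the zero-point-corrected energy lies within 0.3 kcal/mol of that; the ranking is kept in 69 of 76 ranked pairs; for a single reaction energy the median shift is 0.3 kcal/mol, two times the difference's 0.1 kcal/mol or more; the 0.3 kcal/mol reflects how the differences scatter, not how accurate the harmonic treatment is.

For this pair the rule is off by 0.2 kcal/mol, a miss within the 0.3 kcal/mol that covers eight pairs in ten; the ranking is the same both times: the 4-pyridyl member lies lower in electronic energy and in the zero-point-corrected energy.

How often such an estimate holds was counted on some computed cases of the class; for further cases it may hold less often.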